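Bonds to make and break, with labels, from `Fc1ccccc1[N+:3]([CH-:8][CH:5]=[CH2:4])=[CH2:7]>>Fc1ccccc1[N:3]1[CH:8]=[CH:5][CH2:4][CH2:7]1`: C7-C4 has to be made, and nothing breaks outright. The step drawn here, read from left to right, is a 1,5-electrocyclisation of a C-vinyl azomethine ylide. The left side is one open-chain molecule, an overall neutral ylide with two formal charges: plus on N3, minus on C8. The reacting chain runs C7, N3, C8, C5, C4, and its two ends are both methylene carbons, each with two hydrogens and no substituent. C7 is tied to N3 by a double bond, and C4 is tied to C5 by the double bond of the vinyl group. C8 and C5 each carry one hydrogen. N3 carries an ortho-fluorophenyl ring, the one substituent anywhere on the chain, with the fluorine on the ring carbon next to the carbon bonded to N3. The right side is again one molecule: a dihydropyrrole, a five-membered ring of N3, C8, C5, C4 and C7, with no formal charges. The new bond C7-C4 closes that ring. N3-C7 drops to a single bond. C5-C4 drops to a single bond as well. C8-C5 rises to a double bond. In the product N3 is an enamine nitrogen, and C4 and C7 are the two ring methylene carbons. A reaction energy here is the product side's energy less the reactant side's, taken between the reactant and the product, each at its lowest located minimum; a single level serves throughout, B3LYP-D3(BJ)/def2-SVP in the gas phase, for geometries and harmonic frequencies too; in this class one molecule becomes another. A correction of +2.3 kcal/mol leads from this step's reaction energy of -44.1 kcal/mol in electronic energy to -41.8 kcal/mol with zero-point energy. With the count of molecules unchanged no vibration is won from free motion or lost to it; each vibration holds zero-point energy even at absolute zero, and the correction comes from how stiff the vibrations are on either side. Across all classes, over 14,077 computed steps in which one molecule becomes another (none larger than 26 non-hydrogen atoms), the median correction is 0.0 kcal/mol, four in five from -0.9 kcal/mol to +1.8 kcal/mol; without a class to go by, the estimate is the electronic reaction energy itself, give or take 1.8 kcal/mol. The 124 steps counted for this class have their median correction at +2.1 kcal/mol, and four in five of the corrections lie between +1.8 kcal/mol and +2.5 kcal/mol; the step told here stands inside that range. Knowing the class sharpens the estimate: add 2.1 kcal/mol to the electronic reaction energy of a further step to reach the one with zero-point energy, margin 0.4 kcal/mol, that range's farthest reach from its median; what the margin covers is the correction's spread, not the error of a reaction energy. This step by the coarser rule: -44.1 kcal/mol unchanged, against -41.8 kcal/mol from the calculation, a gap of 2.3 kcal/mol, outside that rule's margin of 1.8 kcal/mol. With the class's median instead, -44.1 kcal/mol plus 2.1 kcal/mol makes -42.0 kcal/mol, 0.2 kcal/mol away from the computed -41.8 kcal/mol, inside the class's margin of 0.4 kcal/mol; of the two the class's rule lands nearer.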